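`C[C:1]1=[CH:6][C@H:11]2[C:7](=O)[O:5][C@@H:4]1[CH:3]=[C:10]2C(F)(F)F>>C[c:1]1[cH:6][cH:11][c:10](C(F)(F)F)[cH:3][cH:4]1.O=[C:7]=[O:5]`

`CC(C)(C)[C:10]1=[CH:3][C@H:4]2[C:1](C)=[CH:6][C@@H:11]1[C:7](=O)[O:5]2>>CC(C)(C)[c:10]1[cH:11][cH:6][c:1](C)[cH:4][cH:3]1.O=[C:7]=[O:5]`

One class holds both reactions shown: taken from left to right as drawn, either one is a retro-Diels-Alder loss of carbon dioxide from the bicyclic adduct of a 2-pyrone and an alkyne.

Both reactions have one bicyclic molecule on the left-hand side, a six-membered carbon ring whose atoms C4 and C11 are bridged by the lactone unit of O5 and C7, and two molecules on the right-hand side, a substituted benzene ring and carbon dioxide. In the trifluoromethyl member and the tert-butyl member alike, C11-C7 and C4-O5 break, which separates the bridge from the ring as carbon dioxide, and O5-C7 rises to a double bond. In the six-membered ring, C11-C6, C11-C10, C1-C4 and C4-C3, drawn single on the left-hand side, gain double-bond character, while C6-C1 and C10-C3, drawn double there, become bonds of the benzene ring. The one group that is changed sits on C10: a trifluoromethyl group in the trifluoromethyl member, a tert-butyl group in the tert-butyl member. On the left-hand side, C10 is an end of the double bond C10-C3 and is bonded to C11, so the group stands next to one end of the breaking bond C11-C7. On the right-hand side, the group sits on the benzene ring at C10, across the ring from C1, which carries the methyl group.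

Both reaction energies are defined alike: the difference between the separate, relaxed molecules of the two sides, with the left-hand side subtracted; reactants and products keep the structures optimised at B3LYP-D3(BJ)/def2-SVP, where their harmonic frequencies are computed as well; what is compared throughout is the reaction energy at B3LYP-D3(BJ)/def2-SVP in the gas phase; which member has the lower, that is the more negative, reaction energy is said only for differences above 1.0 kcal/mol; free energy is meant at 298.15 K, with each molecule as an ideal gas at 1 atm; where one molecule becomes two, vibration is traded for the free motion of a further molecule, and the entropy so gained puts the reaction energy in free energy below the electronic one.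

In electronic energy the reaction energy of the trifluoromethyl member is -47.0 kcal/mol and that of the tert-butyl member -42.2 kcal/mol; the two differ by 4.8 kcal/mol, with the trifluoromethyl member the lower.

In free energy the trifluoromethyl member shows a reaction energy of -62.2 kcal/mol, the tert-butyl member one of -56.6 kcal/mol, so that the trifluoromethyl member lies 5.6 kcal/mol lower.

On paper, the tert-butyl member's reaction forwards and the trifluoromethyl member's backwards add up to an exchange, whose energy is the tert-butyl member's reaction energy less the trifluoromethyl member's.

The trifluoromethyl member's reaction energy shifts by -15.2 kcal/mol between electronic energy and free energy; the tert-butyl member's shifts by -14.4 kcal/mol; with its sign, the difference is +4.8 kcal/mol before and +5.6 kcal/mol after the change, 0.8 kcal/mol apart.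

The count for this class covers 326 pairs built from 245 reactions: the median sizes are 13.4 kcal/mol for the shift of a reaction energy and 0.4 kcal/mol for the change of a difference; in eight pairs out of ten the change stays at 0.8 kcal/mol or less; of 247 pairs with a lower member in electronic energy, that member is still the lower in free energy in 213, the other one in none, and the call is too close in 34; this pair was itself counted.

If a further pair from the class is to be judged, the difference in electronic energy is kept as the estimate in free energy, with 0.8 kcal/mol either way covering eight cases out of ten; the ranking is kept in 213 of 247 ranked pairs; one reaction energy alone shifts by 13.4 kcal/mol in the median, at least double the 0.4 kcal/mol of a difference; agreement between the two settings is counted; the accuracy of the harmonic treatment is a separate matter.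

Held against that rule, this pair's difference changes by 0.8 kcal/mol, within the rule's 0.8 kcal/mol; and the trifluoromethyl member keeps the lower reaction energy from electronic energy to free energy.

How often such an estimate holds was counted on some computed cases of the class; for further cases it may hold less often.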